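Bonds to sort out in `O(c1ccc([C@H]2Oc3c(CC2)ccc(c3)O[C@H]2[C@H](O)[C@@H](O)[C@H](O)[C@@H](CO)O2)[c:7]c1OC[CH:1]=[CH2:2])C>>COc1ccc([c:7]2c1OC[CH:1][CH2:2]2)[C@H]1Oc2c(ccc(c2)O[C@@H]2O[C@@H]([C@H]([C@@H]([C@H]2O)O)O)CO)CC1`: C2-C7 forms, nothing breaks, and C2-C1 turns into a single bond. What happens here is a closure of a six-membered ring by an aryl radical on an allyl group. Now the drawing, atom by atom. C7 is the radical carbon of the benzene ring and carries no hydrogen in the reactant. It has two ring neighbours: one holds the allyl ether oxygen, the other holds the bicyclic group with the sugar on it. The methoxy group stands on the ring carbon next to the one with the allyl ether oxygen. C2 is the terminal methylene of the allyl group, and C1 is its inner carbon. A tether of three atoms, the oxygen, its methylene and C1, links the ring neighbour of C7 to C2. In the product C1 is the carbon with the unpaired electron.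

What does the alkene look like in the reactant? It has C2-C1 measuring 1.32 Å at the reactant end of the path. Two questions for the transition state: how close are C2 and C7, and how much of the double-bond length survives there? The computed saddle point has C2-C7 measuring 2.30 Å in the transition state, alongside C2-C1 measuring 1.35 Å at the saddle. For comparison, the product has C2-C7 measuring 1.51 Å at the end of the path, alongside C2-C1 measuring 1.49 Å in the path's last minimum.

Now the energies: how large is the barrier, and where does the step finish? Note for later: values are gas-phase free energy (low modes treated after Grimme, at 298 K and 1 atm), measured from the minimum on the reactant side. The energies and structures are those of the neural network potential OrbMol v2. For this ring closure, the computation finds a barrier that comes to 8.2 kcal/mol. The balance of the step is a reaction energy that comes to -33.3 kcal/mol from the first minimum to the last. The path began from a single initial conformer. The potential was trained to match ωB97M-V/def2-TZVPD.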